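`C1CCC([c:6]2[n:8][n:1][cH:7][n:3][n:11]2)C1.C[C:2]#[CH:4]>>C[C:2]1=[CH:4][C@@H:7]2[N:1]=[N:8][C@@:6]1(C1CCCC1)[N:11]=[N:3]2`

`C1COC([c:6]2[n:8][n:1][cH:7][n:3][n:11]2)O1.C[C:2]#[CH:4]>>C[C:2]1=[CH:4][C@@H:7]2[N:1]=[N:8][C@@:6]1(C1OCCO1)[N:11]=[N:3]2`

Read from left to right, both reactions drawn here are of one class: each is a Diels-Alder reaction of an azine with an alkyne.

The same alkyne, propyne, and the same azine ring take part in the cyclopentyl member and in the 1,3-dioxolan-2-yl member. The azine ring has six atoms, in the sequence C6, N8, N1, C7, N3, N11, with its two carbon atoms opposite each other. C7 carries a hydrogen atom and C6 carries the substituent. In propyne, C2 carries the methyl group and C4 a hydrogen atom. Two bonds form in both reactions: C7-C4 and C6-C2. No bond breaks in either drawing. Within the azine ring, C7-N1, C7-N3, N8-C6 and N11-C6 drop to single bonds, and N1-N8 and N3-N11 rise to double bonds. C4-C2 drops from a triple to a double bond. The one group changed is the substituent on C6, an atom that gains a bond in the reaction. In the cyclopentyl member it is a ring of five carbon atoms; in the 1,3-dioxolan-2-yl member it is a five-membered ring whose attached carbon stands between two oxygen atoms. Each product is bicyclic, with C6 and C7 as bridgeheads linked by three two-atom bridges: C2-C4, N1-N8 and N3-N11. The substituent remains on C6, next to C2 and its methyl group.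

The energies in both media rest on the geometries optimised in the gas phase; a barrier means, for both members, the height above the separated molecules; which barrier is the lower is said only for gaps over 1.0 kcal/mol; the numbers compared are electronic energies at B3LYP-D3(BJ)/def2-SVP.

In the gas phase the barrier is 15.0 kcal/mol for the cyclopentyl member and 12.4 kcal/mol for the 1,3-dioxolan-2-yl member: the two lie 2.6 kcal/mol apart, and the 1,3-dioxolan-2-yl member has the lower barrier.

The cyclopentyl member comes to a barrier of 15.1 kcal/mol in a conductor-like polarizable continuum model of acetonitrile, the 1,3-dioxolan-2-yl member to one of 12.6 kcal/mol, a gap of 2.5 kcal/mol with the 1,3-dioxolan-2-yl member as the lower.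

Going from the gas phase to the conductor-like model of acetonitrile, the barrier of the cyclopentyl member moves by +0.1 kcal/mol, that of the 1,3-dioxolan-2-yl member by +0.2 kcal/mol; the gap between the two, counted as the 1,3-dioxolan-2-yl member's barrier less the cyclopentyl member's, changes from -2.6 kcal/mol to -2.5 kcal/mol, by 0.1 kcal/mol.

For the 150 pairs counted in this class, which 119 reactions make up, a gap moves by 0.4 kcal/mol in the median where a barrier moves by 0.3 kcal/mol (sizes alone), and by 0.9 kcal/mol or less in eight pairs of ten; 74 of the pairs have a gap that is called in the gas phase: in the conductor-like model of acetonitrile the order is kept in 52 of these, turned round in 1 and too close to call in 21; this pair is among those counted.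

Should a further pair of this class come up, take the gap in the gas phase as the estimate of the gap in the conductor-like model of acetonitrile, usually to within 0.9 kcal/mol; a barrier by itself moves by 0.3 kcal/mol in the median, no further than a gap (0.4 kcal/mol); these numbers are on the change of medium alone, not on how true the continuum model is.

With 0.1 kcal/mol, the move of this pair's gap lies within the allowance of 0.9 kcal/mol; the 1,3-dioxolan-2-yl member has the lower barrier in the gas phase and in the conductor-like model of acetonitrile alike: the order holds.

How often such an estimate holds was counted on some computed cases of the class; for further cases it may hold less often.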